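`C/[CH:4]=[CH:8]/[CH:9]=[CH:2]/C.C1CC([CH:6]=[O:3])C1`

Start with what sits on the reacting atoms. C4 and C2, the two ends of the diene chain, each carry a methyl group, and the inner carbons C8 and C9 carry only hydrogen. The aldehyde carbon C6 carries a cyclobutyl ring and is doubly bonded to O3. Written out, the step is `C/[CH:4]=[CH:8]/[CH:9]=[CH:2]/C.C1CC([CH:6]=[O:3])C1>>C[C@@H:4]1[CH:8]=[CH:9][C@H:2](C)[O:3][C@H:6]1C1CCC1`.

As drawn, from left to right, this step is a hetero-Diels-Alder reaction of a diene with a heterodienophile.

Which bonds must change? Two bonds form, C4-C6 and C2-O3. C8-C9 rises to a double bond, while C4-C8, C9-C2 and C6-O3 each drop to a single bond. The product is a six-membered ring that holds O3.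

What might you expect from these structures alone? The forecaster reasoned that the aldehyde lacked electron-withdrawing activation and that no acid was there to polarise the carbonyl. It expected a poor frontier orbital match with the diene. The forecaster judged that the effects of the two terminal methyl groups roughly cancelled. The barrier should then exceed that of an ordinary all-carbon cycloaddition with an activated partner. The forecaster reasoned that a carbon-carbon pi bond and a strong carbon-oxygen pi bond were traded for two sigma bonds. That trade should run downhill by less than a carbon-only cycloaddition would, because the carbonyl pi bond given up was strong. The diene's lost conjugation should trim the gain further.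

So how high is the climb? First the ground rules: unless something else is named, an energy here is an electronic energy at ωB97M-V/def2-TZVP on geometries from B3LYP-D3(BJ)/def2-SVP in the gas phase and a barrier is counted from the separated molecules. The transition state computed for this step is the exo one; the endo one lies lower in energy. The calculation finds a barrier that comes to 24.5 kcal/mol in electronic energy above the separated molecules at ωB97M-V/def2-TZVP//B3LYP-D3(BJ)/def2-SVP in the gas phase. The blind forecast of 31.0 kcal/mol for the barrier in electronic energy above the separated molecules at ωB97M-V/def2-TZVP//B3LYP-D3(BJ)/def2-SVP in the gas phase proved 6.5 kcal/mol too high.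

Now change the kind of energy. Zero-point energy is the vibrational energy that a molecule keeps even at absolute zero. Include it and you have a barrier that comes to 26.5 kcal/mol in electronic energy with zero-point energy above the separated molecules at ωB97M-V/def2-TZVP//B3LYP-D3(BJ)/def2-SVP in the gas phase. Enthalpy comes next, with a barrier that comes to 25.5 kcal/mol in enthalpy above the separated molecules at ωB97M-V/def2-TZVP//B3LYP-D3(BJ)/def2-SVP in the gas phase. Free energy brings a barrier that comes to 39.3 kcal/mol in free energy (harmonic, 1 atm) above the separated molecules at ωB97M-V/def2-TZVP//B3LYP-D3(BJ)/def2-SVP in the gas phase. What about the low modes? Their treatment gives a barrier that comes to 40.0 kcal/mol in free energy (low modes after Grimme, 1 atm) above the separated molecules at ωB97M-V/def2-TZVP//B3LYP-D3(BJ)/def2-SVP in the gas phase. And the standard state? The other choice gives a barrier that comes to 37.5 kcal/mol in free energy (harmonic, 1 M) above the separated molecules at ωB97M-V/def2-TZVP//B3LYP-D3(BJ)/def2-SVP in the gas phase and a barrier that comes to 38.1 kcal/mol in free energy (low modes after Grimme, 1 M) above the separated molecules at ωB97M-V/def2-TZVP//B3LYP-D3(BJ)/def2-SVP in the gas phase.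

From where do you count? Start from the other zero and you get a barrier that comes to 26.1 kcal/mol in electronic energy above the complex of the two partners at ωB97M-V/def2-TZVP//B3LYP-D3(BJ)/def2-SVP in the gas phase. The same start also yields a barrier that comes to 29.6 kcal/mol in free energy (low modes after Grimme, 1 atm) above the complex of the two partners at ωB97M-V/def2-TZVP//B3LYP-D3(BJ)/def2-SVP in the gas phase.

Where does the step lead? The path ends with a -24.8 kcal/mol reaction energy in electronic energy between the minima at the two ends of the path at ωB97M-V/def2-TZVP//B3LYP-D3(BJ)/def2-SVP in the gas phase. The step also has a -26.5 kcal/mol reaction energy in electronic energy between the separate, relaxed molecules of the two sides at ωB97M-V/def2-TZVP//B3LYP-D3(BJ)/def2-SVP in the gas phase. The blind forecast of -18.0 kcal/mol for the reaction energy in electronic energy between the separate, relaxed molecules of the two sides at ωB97M-V/def2-TZVP//B3LYP-D3(BJ)/def2-SVP in the gas phase proved 8.5 kcal/mol too high.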